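`C[Si:7](C)(C)[C@H:1]1[CH:8]=[CH:3][CH:9]=[C:6]1c1ccoc1>>C[Si:7](C)(C)[C:6]1(c2ccoc2)[CH:1]=[CH:8][CH:3]=[CH:9]1`

`C[Si:7](C)(C)[C@@H:1]1[CH:8]=[CH:3][CH:9]=[C:6]1c1ccco1>>C[Si:7](C)(C)[C:6]1(c2ccco2)[CH:1]=[CH:8][CH:3]=[CH:9]1`

The two reactions shown share their class: either one, taken from left to right as drawn, is a [1,5]-sigmatropic shift of a silyl group around a cyclopentadiene ring.

Both the 3-furyl member and the 2-furyl member have one five-membered carbon ring, one trimethylsilyl group and one furyl group on each side of the arrow, and the atom labels are the same in the two reactions. On the left-hand side, C1 is the saturated ring carbon, bearing one hydrogen and the trimethylsilyl group through Si7, and its ring neighbour C6 bears the furyl group. On the right-hand side, C6 is the saturated ring carbon, bearing the trimethylsilyl group and the furyl group, and C1 bears one hydrogen alone. In both reactions Si7-C6 forms and Si7-C1 breaks. C1-C8 and C9-C3 rise to double bonds, and C6-C9 and C3-C8 drop to single bonds. The one group changed is the furyl group: in the 3-furyl member, C6 is bonded to a furan carbon one atom removed from the ring oxygen; in the 2-furyl member, C6 is bonded to the furan carbon beside that oxygen. On the left-hand side this group sits on C6, an atom whose bonds change, next to C1. On the right-hand side it sits on C6 again, now beside Si7 on that atom.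

Two reaction energies within 1.0 kcal/mol of each other are too close to call; otherwise the more negative one is named as the lower; the structures of reactants and products were optimised once, at B3LYP-D3(BJ)/def2-SVP, and both levels use them; either member's reaction energy is a difference between the reactant and the product, each at its lowest located minimum: right-hand side less left-hand side; only the level changes; the reaction energies stay electronic and in the gas phase.

At B3LYP-D3(BJ)/def2-SVP the reaction energy of the 3-furyl member is 6.7 kcal/mol and that of the 2-furyl member 7.5 kcal/mol; the two differ by 0.8 kcal/mol: too close to call.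

The 3-furyl member has a reaction energy of 6.5 kcal/mol at B3LYP-D3(BJ)/def2-TZVP, the 2-furyl member one of 7.6 kcal/mol; the two differ by 1.1 kcal/mol, with the 3-furyl member the lower.

On paper, the 2-furyl member's reaction forwards and the 3-furyl member's backwards add up to an exchange, whose energy is the 2-furyl member's reaction energy less the 3-furyl member's.

Between B3LYP-D3(BJ)/def2-SVP and B3LYP-D3(BJ)/def2-TZVP the shifts in reaction energy are -0.2 kcal/mol for the 3-furyl member, +0.1 kcal/mol for the 2-furyl member: the difference goes from +0.8 kcal/mol to +1.1 kcal/mol, a change of 0.3 kcal/mol.

For this class the count runs over 132 pairs, which draw on 107 reactions: a reaction energy shifts by 0.4 kcal/mol in the median, a difference by 0.4 kcal/mol (sizes only); eight in ten differences change by 0.8 kcal/mol at most; for the 112 pairs that can be ranked at B3LYP-D3(BJ)/def2-SVP, the ranking at B3LYP-D3(BJ)/def2-TZVP is the same in 101, reversed in none and too close to call in 11; this pair was itself counted.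

If the pair is a new one of this class, take the difference at B3LYP-D3(BJ)/def2-TZVP to be its value at B3LYP-D3(BJ)/def2-SVP: within 0.8 kcal/mol of that value eight times out of ten; the lower member stays the lower in 101 of 112 pairs that can be ranked; in this class one reaction energy alone shifts no more than a difference changes: 0.4 kcal/mol against 0.4 kcal/mol in the median; whether either level is right in itself, these counts do not say.

Held against that rule, this pair's difference changes by 0.3 kcal/mol, within the rule's 0.8 kcal/mol; the call is too close at B3LYP-D3(BJ)/def2-SVP; at B3LYP-D3(BJ)/def2-TZVP the lower reaction energy belongs to the 3-furyl member.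

How often such an estimate holds was counted on some computed cases of the class; for further cases it may hold less often.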